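`COc1ccc(/[CH:9]=[CH:5]/[O:3][CH2:1][C:7]#[CH:4])cc1>>COc1ccc([C@H:9]([CH:4]=[C:7]=[CH2:1])[CH:5]=[O:3])cc1`

`CO/[CH:9]=[CH:5]/[O:3][CH2:1][C:7]#[CH:4]>>CO[C@H:9]([CH:4]=[C:7]=[CH2:1])[CH:5]=[O:3]`

The pair shown is made of two reactions of a single class: from left to right as drawn, a propargyl Claisen-type [3,3]-sigmatropic rearrangement to an allene each time.

What stays the same in both: the reacting chain, with C9 joined by a double bond to C5, then C5 to O3, O3 to C1, C1 to C7, and C7 joined by a triple bond to C4, the terminal alkyne carbon. That chain plus one group on C9 is the whole left-hand side of the 4-methoxyphenyl member and of the methoxy member. The right-hand side of each is one molecule too: C9 now carries an aldehyde carbon, C5, and an allene attached through C4, with C1 as its methylene end. Notes for both members at once. New on the right: C9-C4 forms. Gone from the right: O3-C1 breaks. C5-O3 rises to a double bond, and so does C1-C7. C9-C5 drops to a single bond. C7-C4 drops to a double bond. The one changed group sits directly on C9, an atom whose bonds change, on both sides of the arrow. In the 4-methoxyphenyl member it is attached through a ring carbon; in the methoxy member it is attached through its oxygen.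

The reaction energies compared come from the single level B3LYP-D3(BJ)/def2-SVP, for the gas phase; the same structures, optimised at B3LYP-D3(BJ)/def2-SVP, are used for both kinds of energy, and the harmonic frequencies come from that level; both reaction energies are defined alike: the difference between the reactant and the product, each at its lowest located minimum, with the left-hand side subtracted; lower means more negative or less positive, and a lower member is named only where the two differ by more than 1.0 kcal/mol; in the free energies the temperature is 298.15 K and each molecule is an ideal gas at 1 atm.

In electronic energy the 4-methoxyphenyl member shows a reaction energy of -20.4 kcal/mol, the methoxy member one of -23.7 kcal/mol; the difference comes to 3.3 kcal/mol, and the lower value belongs to the methoxy member.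

In free energy, -21.4 kcal/mol is computed as the reaction energy of the 4-methoxyphenyl member, -24.9 kcal/mol as that of the methoxy member; the methoxy member's reaction energy is the lower of the two, by 3.5 kcal/mol.

On paper, the methoxy member's reaction forwards and the 4-methoxyphenyl member's backwards add up to an exchange, whose energy is the methoxy member's reaction energy less the 4-methoxyphenyl member's.

As the kind of energy changes, the 4-methoxyphenyl member's reaction energy shifts by -1.0 kcal/mol, the methoxy member's by -1.2 kcal/mol; the difference reads -3.3 kcal/mol in electronic energy and -3.5 kcal/mol in free energy and so changes by 0.2 kcal/mol.

From 54 reactions of this class 79 pairs were formed and counted: a reaction energy shifts by 1.2 kcal/mol in the median, a difference by 0.9 kcal/mol (sizes only); eight in ten differences change by 1.5 kcal/mol at most; for the 69 pairs that can be ranked in electronic energy, the ranking in free energy is the same in 67, reversed in none and too close to call in 2; this pair is part of that count.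

For a pair of the class that was not counted, no correction is applied: the difference in electronic energy is taken over in free energy, and eight times out of ten that misses by 1.5 kcal/mol or less; the lower member stays the lower in 67 of 69 pairs that can be ranked; one reaction energy alone shifts by 1.2 kcal/mol in the median, more than the 0.9 kcal/mol of a difference but short of double; what is measured is the change of the kind of energy, not the error of the harmonic treatment.

The rule, applied to this pair, misses by 0.2 kcal/mol, within the 1.5 kcal/mol allowed; in electronic energy as in free energy, the lower reaction energy belongs to the methoxy member.

How often such an estimate holds was counted on some computed cases of the class; for further cases it may hold less often.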